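A: Look at the drawing: `O=C(c1oc(C)cc1)/[CH:4]=[CH:2]/c1ccccc1F.[CH:1]1=[CH:7][CH:6]=[CH:5]C1.c1(C(F)(F)F)cc(C(F)(F)F)cc(c1)NC(Nc1cc(cc(C(F)(F)F)c1)C(F)(F)F)=S>>[C@H:4]1(C(=O)c2oc(C)cc2)[C@H:2](c2ccccc2F)[C@H:1]2[CH:7]=[CH:6][C@@H:5]1C2.C(F)(F)(F)c1cc(cc(c1)NC(=S)Nc1cc(cc(c1)C(F)(F)F)C(F)(F)F)C(F)(F)F`.

B: What do the labels pick out?

A: C4 and C2 are the alkene carbons of the substrate. C4 carries the ketone carbonyl, and C2 carries the fluorophenyl ring. C1 and C5 are the two ends of the diene in the cyclopentadiene. The bonds C2-C1 and C4-C5 form. C4-C2, C1-C7 and C6-C5 drop to single bonds, and C7-C6 rises to a double bond. The diaryl thiourea is drawn unchanged on both sides.

A: In kind, the step is a Diels-Alder reaction of an unsaturated carbonyl compound with a thiourea beside it.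

B: What would one reason from these structures?

A: The forecaster was shown the structures, the bonds that change, the method and what was asked, but no number. The forecaster pictured the diaryl thiourea holding the ketone oxygen. It reasoned that the pull on the carbonyl should make C2 the main electrophilic site.

B: And the two forming bonds?

A: Electron flow from the diene should run into C2, so C2-C1 should be the shorter forming bond. C4 would gain negative charge as an enolate-like centre, and C4-C5 should be considerably longer. The forecaster judged the diaryl thiourea a moderate activator, and it expected a clear gap between the two lengths. The forecaster thought the fluorophenyl group on C2 would limit that gap.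

B: And the barrier?

A: The forecaster reasoned from a simple enone with cyclopentadiene. The aryl group on C2 and the lost conjugation should raise that barrier. Activation by the diaryl thiourea should lower it. The forecaster concluded that these effects should roughly cancel.

B: Which calculation do we compare this with?

A: OrbMol v2 (a neural network potential) gave both geometries and energies. The potential was fitted to ωB97M-V with def2-TZVPD. Geometries and energies both carry a correction from a small network taught on related steps at the potential's target DFT level. Counting starts at the reactant-side minimum, in gas-phase electronic energy; at the reactant end the molecules form one complex.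

B: What does the whole step give?

A: For the whole step there is an energy of reaction of -16.5 kcal/mol from one end of the path to the other, with the products together as one complex.

B: How high is the climb?

A: The computation yields a 20.0 kcal/mol barrier. The blind guess of 17.0 kcal/mol for the barrier came out 3.0 kcal/mol too low. A single arrangement and conformer of the partners was followed, and a lower one is not ruled out.

B: Now the geometry. What about C2-C1?

A: The computed saddle point shows C2-C1 of length 2.04 Å at the saddle point. The forecast of 2.07 Å for C2-C1 was 0.03 Å too long. Beside that stands C2-C1 measuring 1.57 Å in the path's last minimum.

B: How do the bonds compare by order?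

A: GFN2-xTB yielded the bond orders, of Wiberg's kind. The transition state has a bond order of 0.41 for C2-C1 at the transition state and a bond order of 0.22 for C4-C5. The alkene bond of the substrate appears with a bond order of 1.37 for C4-C2. The ring bonds of the diene appear with a bond order of 1.40 for C1-C7, a bond order of 1.40 for C7-C6 and a bond order of 1.50 for C6-C5.

B: And the length of C4-C5?

A: Beside C4-C5 measuring 1.58 Å at the end of the path stands C4-C5 measuring 2.40 Å in the transition state. The forecast of 2.58 Å for C4-C5 ended up 0.18 Å too long. The drawing leaves out a hydrogen bond from a hydrogen on nitrogen of the diaryl thiourea to a carbonyl oxygen, present at all three points. Not drawn is a hydrogen bond at all three points, from another hydrogen on nitrogen of the diaryl thiourea to a carbonyl oxygen. The carbonyl group on the alkene lies under the diene (endo), and the other approach is not told here.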